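Which bonds change in the step `C=C[CH2:5][CH2:6][S@:9](C)=[O:1]>>C=C[CH:5]=[CH2:6].C[S:9][OH:1]`, and what barrier does the calculation give it?

The step drawn here, read from left to right, is a sulfoxide syn elimination.

The bonds to make and break are these: H5-O1 forms, H5-C5 breaks and C6-S9 breaks, while C5-C6 rises to a double bond and S9-O1 drops to a single bond. The reactant is a single molecule, `C=C[CH2:5][CH2:6][S@:9](C)=[O:1]`, a sulfoxide with an unbranched chain of four carbons on one side of the sulfur and a methyl group on the other. S9 carries O1, the methyl group and C6, and it is a stereocentre as drawn. C6 is a methylene carbon, with two hydrogens besides its links to S9 and C5. C5 is also a methylene carbon: it carries H5, one further hydrogen and a vinyl group, whose double bond stays untouched in this step. H5 stands on the carbon next to the one that bears sulfur, and O1, the atom that receives it, stands on the sulfur. The molecule has no ring and no formal charge as drawn.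

Two molecules leave the step. One is `C=C[CH:5]=[CH2:6]`, whose new feature is the double bond C5-C6 beside the untouched vinyl double bond: C5 now bears one hydrogen and C6 two. The other is `C[S:9][OH:1]`, in which S9 bears the methyl group and O1, and O1 bears the former H5 as a new hydroxyl group.

Geometries from B3LYP-D3(BJ)/def2-SVP; on them electronic energies in the gas phase, barriers from the reactant at its lowest located minimum.

From B3LYP-D3(BJ)/def2-SVP to ωB97M-V/def2-TZVP this step's barrier goes from 22.1 kcal/mol to 33.6 kcal/mol: by +11.5 kcal/mol.

Among the 35 steps of its class computed alike the median move is +12.0 kcal/mol; between +10.6 kcal/mol and +13.9 kcal/mol lie eight of ten: this step lies inside that span.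

Add the class's median to a barrier at B3LYP-D3(BJ)/def2-SVP: in eight of ten or more of these steps the sum lay within 1.9 kcal/mol of the barrier at ωB97M-V/def2-TZVP; on a next step of the class allow for as much.

This step's own sum, 34.1 kcal/mol, misses its barrier at ωB97M-V/def2-TZVP by 0.5 kcal/mol: within the allowance; without the median added the miss is 11.5 kcal/mol; this step is one of the 35 steps counted.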